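What is the barrier of the step that joins `O=C=CBr` and `CCC=O` into `CC[C@H]1OC(=O)[C@@H]1Br`, and how does that number vary with the kind of energy and with the starting point of the count?

The answer starts from the structures as drawn. In `O=[C:6]=[CH:7]Br`, C6 carries an oxygen through a double bond and is also double-bonded to C7, and C7 carries the bromine and one hydrogen. In `CC[CH:9]=[O:5]`, C9 carries the ethyl group and one hydrogen and is double-bonded to O5. The drawn product holds a ring of four atoms, three carbons and one oxygen, with the bromine on one ring carbon, the ethyl group on another and a doubly bonded oxygen on the third. C7-C9 forms and C6-O5 forms. C7-C6 drops to a single bond, and C9-O5 drops to a single bond. The step drawn here, read from left to right, is a [2+2] cycloaddition of a ketene with a carbonyl compound to a beta-lactone.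

Three things are open. How high does the saddle point stand? How does its height change from one kind of energy to the next? From which starting point is it counted, and what does that choice do to the number?

Energies are given in electronic energy at ωB97M-V/def2-TZVP//B3LYP-D3(BJ)/def2-SVP in the gas phase, unless something else is named, and a barrier is counted from the separated molecules. Bare electronic energy is the first kind, and here the step has a barrier in electronic energy above the separated molecules at ωB97M-V/def2-TZVP//B3LYP-D3(BJ)/def2-SVP in the gas phase that comes to 18.3 kcal/mol.

Zero-point energy is the vibrational energy that a molecule keeps even at absolute zero. With this term the step has a barrier in electronic energy with zero-point energy above the separated molecules at ωB97M-V/def2-TZVP//B3LYP-D3(BJ)/def2-SVP in the gas phase that comes to 19.9 kcal/mol. Going from electronic energy to electronic energy with zero-point energy at B3LYP-D3(BJ)/def2-SVP in the gas phase raises the barrier, counted from the separated molecules, by 1.6 kcal/mol.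

Enthalpy is the next kind, with a barrier in enthalpy above the separated molecules at ωB97M-V/def2-TZVP//B3LYP-D3(BJ)/def2-SVP in the gas phase that comes to 19.3 kcal/mol. Going from electronic energy to enthalpy at B3LYP-D3(BJ)/def2-SVP in the gas phase moves the barrier, counted from the separated molecules, by 1.0 kcal/mol, which counts as about the same.

Free energy comes next, and the step stands with a barrier in free energy (harmonic, 1 atm) above the separated molecules at ωB97M-V/def2-TZVP//B3LYP-D3(BJ)/def2-SVP in the gas phase that comes to 31.9 kcal/mol. Going from electronic energy to free energy (harmonic, 1 atm) at B3LYP-D3(BJ)/def2-SVP in the gas phase raises the barrier, counted from the separated molecules, by 13.6 kcal/mol. What does the treatment of the low modes do? The other treatment places the step at a barrier in free energy (low modes after Grimme, 1 atm) above the separated molecules at ωB97M-V/def2-TZVP//B3LYP-D3(BJ)/def2-SVP in the gas phase that comes to 32.7 kcal/mol. The standard state is the last setting, with a barrier in free energy (harmonic, 1 M) above the separated molecules at ωB97M-V/def2-TZVP//B3LYP-D3(BJ)/def2-SVP in the gas phase that comes to 30.0 kcal/mol beside a barrier in free energy (low modes after Grimme, 1 M) above the separated molecules at ωB97M-V/def2-TZVP//B3LYP-D3(BJ)/def2-SVP in the gas phase that comes to 30.8 kcal/mol.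

Every barrier so far starts from the separated molecules. Where else can the count start? The step also has a barrier in electronic energy above the complex of the two partners at ωB97M-V/def2-TZVP//B3LYP-D3(BJ)/def2-SVP in the gas phase that comes to 21.9 kcal/mol. The same saddle point shows a barrier in free energy (harmonic, 1 M) above the complex of the two partners at ωB97M-V/def2-TZVP//B3LYP-D3(BJ)/def2-SVP in the gas phase that comes to 25.8 kcal/mol.

How far apart do the two zeros lie? Counted from the complex of the two partners the barrier in electronic energy at B3LYP-D3(BJ)/def2-SVP in the gas phase is 5.8 kcal/mol higher than counted from the separated molecules. The depth of the complex is no sharp number here: in a double-zeta basis close partners borrow each other's basis functions, and that lowers both the complex and the transition state by a few kcal/mol against the separated molecules.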